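The groups come straight off the drawing: `C=C[N:8]=[N+:7]=[N-:1].N#CC[CH:4]=[CH2:6]>>C=C[N:8]1[N:7]=[N:1][CH2:6][C@@H:4]1CC#N`. The azide holds a chain of three nitrogens, N8, N7 and N1. N8 carries a vinyl group, N7 has a formal positive charge, and N1, at the free end of the chain, has a formal negative charge. In the alkene a carbon-carbon double bond joins C4 and C6. C4 carries a cyanomethyl group and one hydrogen, while C6 is a methylene end. As drawn, from left to right, this step is a 1,3-dipolar cycloaddition of an azide to an alkene.

Two bonds form, N8-C4 and N1-C6, and the drawn product `C=C[N:8]1[N:7]=[N:1][CH2:6][C@@H:4]1CC#N` holds a five-membered ring made of N8, N7, N1, C6 and C4. The nitrogen with the vinyl group ends up bonded to the carbon with the cyanomethyl group, and the free end N1 to the methylene end C6. In the same step N8-N7 drops to a single bond and C4-C6 drops to a single bond. The formal charges are gone from the drawn product. The vinyl group stays on N8 and the cyanomethyl group stays on C4.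

Where on the path does the transition state lie? The transition state lies at 46% of the stretch of the path in which the bonds change. The path runs in one stage.

Now for heights and bond orders. The setting, unless another is named: electronic energy, B3LYP-D3(BJ)/def2-SVP, the gas phase, with a barrier measured from the complex of the two partners. The bond orders are of Wiberg's kind, in the IAO basis. How high does the path climb to its transition state? The calculation finds a barrier that comes to 17.7 kcal/mol above the complex of the two partners, in electronic energy at B3LYP-D3(BJ)/def2-SVP in the gas phase. Beside it stands a barrier that comes to 22.8 kcal/mol above the complex of the two partners, in electronic energy at ωB97M-V/def2-TZVP//B3LYP-D3(BJ)/def2-SVP in the gas phase.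

How far have the two forming bonds come at the transition state? Early or late is judged here by the bond orders: on average the two forming bonds have come 37% of their way at the transition state (early under 40%, late over 60%), which makes it early; the place on the way, in per cent of the stretch, is a second measure.

Now follow the path forward from the reactant end, with N8 and C4 on one side of the growing ring and N1 and C6 on the other. How far apart do these pairs of atoms stand at the midpoint of the stretch? 50% of the way along the stretch of the path in which the bonds change, the electronic energy at B3LYP-D3(BJ)/def2-SVP in the gas phase lies 17.6 kcal/mol above the complex of the two partners; N8-C4 measures 2.12 Å (bond order 0.37), N1-C6 measures 2.04 Å (0.45).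

The next point to look at concerns the same atoms, N8 with C4 and N1 with C6. 96% of the way along that stretch, the energy lies at -11.5 kcal/mol; N8-C4 measures 1.65 Å (bond order 0.86), N1-C6 measures 1.54 Å (0.95). At 96% of that stretch the path is not yet at its end: the energy there lies 10.7 kcal/mol above the minimum at the product end of the path. The calculation gives a -22.2 kcal/mol reaction energy between the minima at the two ends of the path, in electronic energy at B3LYP-D3(BJ)/def2-SVP in the gas phase.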